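Question: in the step `[H]/N=[CH:8]\[C:5](C(C)(C)O)=[CH:4]/[O:2]N>>CC(C)(O)[C:5]#[CH:4].[H]/N=[CH:8]\[O:2]N`, what happens at C8-O2, C5-C8, C4-O2 and C5-C4, what separates the barrier of this step between two kinds of calculation on one set of geometries, and what allowance does a next step of its class need?

This step is classed by the bonds that change in it: a carbon-oxygen bond forms, a carbon-carbon bond breaks, a carbon-oxygen bond breaks and a carbon-carbon double bond becomes a triple bond; the other members are steps that start from one molecule, taken from a public data set and computed anew, that share this pattern. For the class it counts which bonds change and which of them share an atom, nothing else in the molecule; no member has more than 10 non-hydrogen atoms.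

C8-O2 has to be made, and C5-C8 and C4-O2 have to be broken. The reactant `[H]/N=[CH:8]\[C:5](C(C)(C)O)=[CH:4]/[O:2]N` is a single open-chain molecule. C5 is the branching point of its skeleton: it carries C8, it is doubly bonded to C4, and it bears a tertiary carbon with two methyl groups and a hydroxyl group. C8 is an imine carbon, with one hydrogen and a double bond to a nitrogen that bears a hydrogen of its own. C4 carries one hydrogen and O2, and O2 carries an amino group. No atom has a formal charge as drawn. C8 and O2 are linked through C5 and C4 and share no bond in the reactant. C8-O2 forms between these two atoms, and C5-C8 and C4-O2 break. At the saddle point the reacting atoms C8, C5, C4 and O2 form a ring of four atoms. The step ends in two molecules. In `[CH:4]#[C:5]C(C)(C)O` the new feature is the triple bond C5-C4, with C4 bearing its hydrogen and C5 the tertiary carbon. In `[H]/N=[CH:8]\[O:2]N` the new bond is C8-O2, and C8 now bears the hydrogen, the imine nitrogen and O2.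

The geometries come from B3LYP-D3(BJ)/def2-SVP; the barriers, electronic energies in the gas phase, count from the minimum at the reactant end of the path. +1.8 kcal/mol: by so much this step's barrier moves from B3LYP-D3(BJ)/def2-SVP, 85.3 kcal/mol, to ωB97M-V/def2-TZVP, 87.1 kcal/mol. For that change the class's median is +0.3 kcal/mol over 87 steps computed alike; eight of ten lie between -4.0 kcal/mol and +4.1 kcal/mol; this step lies inside that span. A small median move, +0.3 kcal/mol: the allowance is what to mind; for a next step computed alike expect the barrier at ωB97M-V/def2-TZVP within 4.3 kcal/mol of its barrier at B3LYP-D3(BJ)/def2-SVP plus the class's median: it held in eight of ten or more of these steps. Two distances for this step: 1.8 kcal/mol between its barriers at B3LYP-D3(BJ)/def2-SVP and at ωB97M-V/def2-TZVP as they stand, 1.5 kcal/mol once the median is added (85.6 kcal/mol): the latter is within the allowance. This step is one of the 87 steps counted.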